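`[CH3:8][OH:4].Fc1cc(F)cc([C:5](C(F)F)=[O:1])c1`

C5 is a carbonyl carbon: it bears O1 by a double bond, a difluoromethyl group and an aryl ring with two fluorines. C8 is the carbon of methanol, bearing three hydrogens, among them H8, and O4, which holds H4. The step as drawn runs `[CH3:8][OH:4].Fc1cc(F)cc([C:5](C(F)F)=[O:1])c1>>[CH2:8]=[O:4].Fc1cc(F)cc([C@@H:5](C(F)F)[OH:1])c1`.

As drawn, from left to right, this step is an uncatalysed transfer of two hydrogens from an alcohol to a carbonyl group.

Which bonds change? H8-C5 forms and H4-O1 forms, while H8-C8 breaks and O4-H4 breaks. C8-O4 rises to a double bond and C5-O1 drops to a single bond.

What should the structures lead one to expect? The forecaster reasoned that oxidizing methanol would be costly, with formaldehyde a poorly stabilized carbonyl. Reducing the ketone should give back less energy because the aryl ring should stabilize its carbonyl by conjugation. The difluoromethyl group should recover part of that gap by destabilizing the carbonyl. The forecaster concluded that the formaldehyde penalty would outweigh that gain and leave the step uphill.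

The forecaster argued that a strong bond to carbon would have to break while a hydride-like hydrogen and a proton moved in concert. The forecaster pictured both partners forced into a cyclic arrangement with partial charge separation. The carbonyl carbon C5 should accept hydride better than a plain ketone and should ease the barrier somewhat. The forecaster thought the intrinsic cost of the cyclic transfer would outweigh that help.

How high is the saddle point? Unless something else is named, an energy here is an electronic energy at ωB97M-V/def2-TZVP on geometries from B3LYP-D3(BJ)/def2-SVP in the gas phase, and a barrier is counted from the separated molecules. The calculation arrives at a 30.4 kcal/mol barrier in electronic energy above the separated molecules at ωB97M-V/def2-TZVP//B3LYP-D3(BJ)/def2-SVP in the gas phase. The blind forecast of 47.0 kcal/mol for the barrier in electronic energy above the separated molecules at ωB97M-V/def2-TZVP//B3LYP-D3(BJ)/def2-SVP in the gas phase was 16.6 kcal/mol too high.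

What does the kind of energy do to that figure? Next in line is a 27.5 kcal/mol barrier in electronic energy with zero-point energy above the separated molecules at ωB97M-V/def2-TZVP//B3LYP-D3(BJ)/def2-SVP in the gas phase. Enthalpy brings a 26.5 kcal/mol barrier in enthalpy above the separated molecules at ωB97M-V/def2-TZVP//B3LYP-D3(BJ)/def2-SVP in the gas phase.

What comes next is the quantity of activation proper: the reversible work it takes, at fixed temperature and pressure, to carry the starting state to the saddle point. The harmonic treatment yields a 39.3 kcal/mol barrier in free energy (harmonic, 1 atm) above the separated molecules at ωB97M-V/def2-TZVP//B3LYP-D3(BJ)/def2-SVP in the gas phase. Treating the low modes after Grimme leaves a 39.9 kcal/mol barrier in free energy (low modes after Grimme, 1 atm) above the separated molecules at ωB97M-V/def2-TZVP//B3LYP-D3(BJ)/def2-SVP in the gas phase. With the other standard state, the harmonic form comes to a 37.4 kcal/mol barrier in free energy (harmonic, 1 M) above the separated molecules at ωB97M-V/def2-TZVP//B3LYP-D3(BJ)/def2-SVP in the gas phase. The form after Grimme then stands at a 38.0 kcal/mol barrier in free energy (low modes after Grimme, 1 M) above the separated molecules at ωB97M-V/def2-TZVP//B3LYP-D3(BJ)/def2-SVP in the gas phase.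

From where is the climb counted? Each figure so far starts from the separated molecules. The two partners also form a complex, a minimum at the reactant end of the path. From there the climb comes out as a 36.2 kcal/mol barrier in electronic energy above the complex of the two partners at ωB97M-V/def2-TZVP//B3LYP-D3(BJ)/def2-SVP in the gas phase. Its free-energy counterpart is a 33.6 kcal/mol barrier in free energy (low modes after Grimme, 1 M) above the complex of the two partners at ωB97M-V/def2-TZVP//B3LYP-D3(BJ)/def2-SVP in the gas phase. Counted from the complex of the two partners the barrier in electronic energy at B3LYP-D3(BJ)/def2-SVP in the gas phase is 10.7 kcal/mol higher than counted from the separated molecules. Keep basis-set superposition in mind: with a double-zeta basis, partners that sit close use each other's basis functions, so the complex and the saddle point both come out a few kcal/mol too low relative to the separated molecules.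

Where does the step lead? The step carries a reaction energy in electronic energy between the separate, relaxed molecules of the two sides at ωB97M-V/def2-TZVP//B3LYP-D3(BJ)/def2-SVP in the gas phase that comes to 1.9 kcal/mol. The blind forecast of 6.0 kcal/mol for the reaction energy in electronic energy between the separate, relaxed molecules of the two sides at ωB97M-V/def2-TZVP//B3LYP-D3(BJ)/def2-SVP in the gas phase was 4.1 kcal/mol too high. The path carries a reaction energy in electronic energy between the minima at the two ends of the path at ωB97M-V/def2-TZVP//B3LYP-D3(BJ)/def2-SVP in the gas phase that comes to 0.2 kcal/mol. Beside it stands a reaction energy in electronic energy between the minima at the two ends of the path at B3LYP-D3(BJ)/def2-SVP in the gas phase that comes to 3.4 kcal/mol.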